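Question: for the shift of a methyl group from nitrogen to the neighbouring ring carbon in `C[NH+]1C[C-]1C#N`, what does a forecast made from the structures alone say about the saddle point and the barrier, and what does the calculation give?

The forecaster had the two drawn structures, the list of bonds that change, and the level and the medium of the calculation. It had no computed number of any kind. The labelled reaction is `N#C[C-:7]1C[NH+:2]1[CH3:4]>>N#C[C@:7]1([CH3:4])C[NH:2]1`. As drawn, the reactant is a three-membered ring in which N2 carries a formal positive charge, a hydrogen and the methyl carbon C4. The ring carbon C7 next to it carries a formal negative charge and the cyano group. In the product `[CH3:4][C@@:7]1(C#N)C[NH:2]1` both formal charges are gone, the methyl group stands on C7 and N2 keeps its hydrogen. Between the two pictures C4-N2 breaks and C4-C7 forms. N2 and C7 are ring neighbours, so the three reacting atoms make a ring of three at the saddle point.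

The forecaster reasoned that the methyl carbon would bridge the two ring atoms at the transition state. It thought that a shift of a saturated alkyl group of this kind would be electronically awkward. It expected the cyano group to help, because that group should support the negative charge in the reactant and whatever character C7 might take on at the transition state. The forecaster judged that the ring would survive and that it should therefore add nothing to the cost. On the lengths, the forecaster expected the breaking bond to be stretched beyond a normal bond, and it expected the forming bond to be the longer of the two. The forecaster concluded that such a geometry would be a central transition state.

Now the geometry. The methyl carbon shows a C4-N2 distance of 1.46 Å in the reactant as the data set optimised it, and the new bond has a C4-C7 distance of 1.51 Å in the product as the data set optimised it. At the saddle point the calculation gives 1.80 Å for C4-N2 and 1.96 Å for C4-C7 at the transition state.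

For the electronic side a convention is needed: charges are IAO charges and bond orders are Wiberg bond orders in the IAO basis, at B3LYP-D3(BJ)/def2-SVP on the data set's geometries. The calculation gives a bond order of 0.51 for C4-N2 at the transition state and a bond order of 0.43 for C4-C7. On how far each has come: C4-N2 has made 49% of its change in bond order, and C4-C7 has made 43% of its change in bond order. For the pair as a whole, on average the two forming and breaking bonds stand at 46% of their change in bond order. The charges of the reactant are -0.30 e on C7 in the reactant as the data set optimised it, -0.28 e on C4 and -0.08 e on N2. Beside these stand -0.17 e on C7 at the transition state, -0.24 e on C4 and -0.30 e on N2.

The energies come next, and their convention is this: what follows is electronic energy with zero-point energy at ωB97X-D3/def2-TZVP in the gas phase wherever nothing else is named, with each barrier counted from the reactant as the data set optimised it. The data set of Grambow, Pattanaik and Green reports no path followed down from this saddle point; it checked that the motion of the imaginary mode fits the bonds that change; the energies at ωB97X-D3/def2-TZVP are the set's, and the bond orders, the charges and any energy named at B3LYP-D3(BJ)/def2-SVP are ours, on the set's geometries. The data set lists this step in the opposite direction: the side told here as the reactant is the one that it lists as the product, and the barrier told here is counted from the data set's own energies of the saddle point and of that side.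

For the methyl shift the calculation gives a 54.9 kcal/mol barrier in electronic energy with zero-point energy at ωB97X-D3/def2-TZVP in the gas phase (above the reactant as the data set optimised it). For the balance of the step it gives a reaction energy in electronic energy with zero-point energy at ωB97X-D3/def2-TZVP in the gas phase (between the two sides as the data set optimised them) that comes to -47.0 kcal/mol. For the way back it gives a reverse barrier in electronic energy with zero-point energy at ωB97X-D3/def2-TZVP in the gas phase (above the product as the data set optimised it) that comes to 101.9 kcal/mol.

The verdicts follow, item by item. On the place of the saddle point between the two sides: the blind forecast that the transition state would be central holds: the transition state is central. On the breaking bond: the blind forecast of 1.95 Å for C4-N2 at the transition state is 0.15 Å longer than the calculated value and counts as a hit. On the forming bond: the forecast of 2.15 Å for C4-C7 is 0.19 Å longer than the calculated value. On the barrier: the blind forecast of 27.0 kcal/mol for the barrier in electronic energy with zero-point energy at ωB97X-D3/def2-TZVP in the gas phase (above the reactant as the data set optimised it) lies 27.9 kcal/mol under the calculated value.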